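`[CH:4]#[N+:2][NH-:5].C[C:7](C)=[CH:8]CC#N`

Five atoms make up the ring in which the bonds change: C4, N2 and N5 come from one reactant, C7 and C8 from the other. The step as drawn is `[CH:4]#[N+:2][NH-:5].C[C:7](C)=[CH:8]CC#N>>C[C:7]1(C)[CH:4]=[N:2][NH:5][C@H:8]1CC#N`. The step drawn here, read from left to right, is a 1,3-dipolar cycloaddition of a nitrile imine to an alkene. One reactant, `[CH:4]#[N+:2][NH-:5]`, is a chain of three heavy atoms. C4 carries one hydrogen and a triple bond to N2. N2 bears the formal positive charge and a single bond to N5. N5 carries one hydrogen and the formal negative charge. The ends of this chain are C4 and N5. The other reactant, `C[C:7](C)=[CH:8]CC#N`, has a double bond between C7 and C8. C7 carries two methyl groups. C8 carries one hydrogen and a methylene group that ends in the cyano group, and this side chain stays outside the ring. Two bonds form, C4-C7 and N5-C8. Each joins an end of the chain to an end of the double bond, so a ring closes in `C[C:7]1(C)[CH:4]=[N:2][NH:5][C@H:8]1CC#N`. The ring runs from C7 to C4, N2, N5 and C8, and back to C7. C7-C8 drops to a single bond. C4 and N2 are joined by a double bond in the drawn ring, N5 keeps its hydrogen, and C8 is drawn as a stereocentre.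

The account now follows the path from the reactant end. What follows is electronic energy at B3LYP-D3(BJ)/def2-SVP in the gas phase, with each barrier counted from the complex of the two partners, wherever nothing else is named. By bond order is meant the Wiberg bond order in the IAO basis, by charge the IAO charge. How far apart do C4 and C7, and N5 and C8, stand at a point on the climb? Once 26% of the stretch of the path in which the bonds change lies behind, the electronic energy at B3LYP-D3(BJ)/def2-SVP in the gas phase has come to 13.8 kcal/mol above the complex of the two partners; C4-C7 measures 2.31 Å (bond order 0.21), N5-C8 measures 2.50 Å (0.18). Where does the transition state lie on the way? The transition state is reached at 32% of the stretch of the path in which the bonds change. How far have the bond changes come there? Judged by how far the bond changes have come at the transition state, 27% on average (under 40% early, over 60% late), the transition state is early; the per cent of the stretch says where it lies on the way, which is another measure. The path has a single stage. How high is the climb? The calculation finds a barrier of 14.3 kcal/mol above the complex of the two partners, in electronic energy at B3LYP-D3(BJ)/def2-SVP in the gas phase. Beside it stands a barrier of 16.2 kcal/mol above the complex of the two partners, in electronic energy at ωB97M-V/def2-TZVP//B3LYP-D3(BJ)/def2-SVP in the gas phase.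

The pairs C4 with C7 and N5 with C8 are read again beyond the saddle point. Once 99% of the stretch of the path in which the bonds change lies behind, the electronic energy at B3LYP-D3(BJ)/def2-SVP in the gas phase has come to 38.8 kcal/mol below the complex of the two partners; C4-C7 measures 1.55 Å (bond order 0.96), N5-C8 measures 1.70 Å (0.90). The point at 99% of that stretch is not the path's end: its energy stands 12.9 kcal/mol above the minimum at the product end of the path. The step has a reaction energy that comes to -51.7 kcal/mol between the minima at the two ends of the path, in electronic energy at B3LYP-D3(BJ)/def2-SVP in the gas phase.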